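Let us start with the drawing on the board. The reactant is `N#C[C:6]1([N+:4](=[O:7])[O-:8])CCC[CH2:5]1`, a ring of five carbons in which one ring carbon, C6, carries two groups: a cyano group and a nitro group. The nitro group is bound through N4, which has a formal plus charge. Its two oxygens are O7, drawn with a double bond to N4, and O8, drawn with a single bond and a formal minus charge. Next to C6 in the ring sits C5, a methylene carbon, and one of its two hydrogens is named H5. The other three ring carbons are plain methylene groups and carry no label. The atoms that concern us form a chain: H5 on C5, C5 on C6, C6 on N4, N4 on O8.

Here is the step as drawn: `N#C[C:6]1([N+:4](=[O:7])[O-:8])CCC[CH2:5]1>>N#C[C:6]1=[CH:5]CCC1.[N:4](=[O:7])[OH:8]`. The step drawn here, read from left to right, is a five-centre loss of nitrous acid from a nitroalkane.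

Reading the two sides against each other, two bonds break and one forms: H5-C5 breaks, C6-N4 breaks and H5-O8 forms. C5-C6 rises to a double bond. In `N#C[C:6]1=[CH:5]CCC1` the ring of five carbons remains, with the cyano group on C6. The former H5 sits on O8 in `[O:7]=[N:4][OH:8]`, where N4 keeps O7 and O8.

Now we want the path through these changes, and two conventions go on the board. The bond orders are of Wiberg's kind, in the IAO basis. Energies are given in electronic energy at B3LYP-D3(BJ)/def2-SVP in the gas phase and a barrier is counted from the minimum at the reactant end of the path, unless something else is named.

Our opening point asks after H5-O8, H5-C5 and C6-N4. Once 23% of the stretch of the path in which the bonds change lies behind, the electronic energy at B3LYP-D3(BJ)/def2-SVP in the gas phase has come to 13.0 kcal/mol above the minimum at the reactant end of the path; H5-O8 measures 2.02 Å (bond order 0.03), H5-C5 measures 1.10 Å (0.90), C6-N4 measures 1.92 Å (0.57).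

Now for the top of the climb. How high is the barrier? The calculation gives a barrier that comes to 37.6 kcal/mol above the minimum at the reactant end of the path, in electronic energy at B3LYP-D3(BJ)/def2-SVP in the gas phase. Beside it we set a barrier that comes to 42.6 kcal/mol above the minimum at the reactant end of the path, in electronic energy at ωB97M-V/def2-TZVP//B3LYP-D3(BJ)/def2-SVP in the gas phase.

Where does the transition state lie? The transition state lies at 77% of the stretch of the path in which the bonds change. How far have the three forming and breaking bonds come there? Early or late is judged here by the bond orders: on average the three forming and breaking bonds have come 61% of their way at the transition state (early under 40%, late over 60%), which makes it late; the place on the way, in per cent of the stretch, is a second measure.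

Do H5-C5 and H5-O8 change together, or one after the other? Along the path H5-C5 and H5-O8 change together. And what of C6-N4? C6-N4 has made half of its change by 54% of the stretch of the path in which the bonds change.

On the far side of the saddle we look once more at H5-O8, H5-C5 and C6-N4. Once 97% of the stretch of the path in which the bonds change lies behind, the electronic energy at B3LYP-D3(BJ)/def2-SVP in the gas phase has come to 24.8 kcal/mol above the minimum at the reactant end of the path; H5-O8 measures 0.99 Å (bond order 0.76), H5-C5 measures 1.80 Å (0.07), C6-N4 measures 2.36 Å (0.05).

The path goes on beyond the point at 97% of that stretch: the energy there is still 14.5 kcal/mol above the minimum at the product end of the path. The step as a whole carries a reaction energy of 10.3 kcal/mol between the minima at the two ends of the path, in electronic energy at B3LYP-D3(BJ)/def2-SVP in the gas phase.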